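Which bonds change when this ketone meets this ruthenium hydride complex, `C[C@H]1CC[C@@H]2[C@](C)(CO)[C@H](O)CC[C@@]2(C)[C@@H]1CCC[C:1](C)=[O:2].[RuH:6]<-1<-2<-3<-4<-5<-6(<-[cH]7[c]1([cH]5[c]2([cH]3[c]74C)C)C)[N](CC[NH2:3]6)S(C)(=O)=O>>C[C@H]1CC[C@@H]2[C@](C)(CO)[C@H](O)CC[C@@]2(C)[C@@H]1CCC[C@@H:1](C)[OH:2].[Ru:6]<-1<-2<-3<-4<-56([N](S(=O)(=O)C)CC[NH:3]6)<-[cH]6[c]1(C)[cH]5[c]4([cH]3[c]26C)C`? As the drawing has it, C1-H6 and O2-H3 form while Ru6-H6 and N3-H3 break. What happens here is the reduction of a carbonyl group by a ruthenium hydride and the amine bound beside it. In the starting complex Ru6 bears mesitylene and a mesylated ethylenediamine. H6 sits on Ru6, H3 sits on N3, and N3 is itself bonded to Ru6; C1 carries a methyl group and a chain ending in a decalin diol. The source of geometries and energies is a neural network potential, OrbMol v2. At the start and at the end the two drawn molecules form one complex.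

The forecaster had the structures, the type of step, the method and a remark on the start, and no number. The forecaster pictured one concerted delivery through a ring, with H6 going from Ru6 to C1 and H3 going from N3 to O2, the hydride leading and the proton following late along the same path. It reasoned that a plain dialkyl ketone gave C1 only modest electrophilicity and no conjugation to support developing charge, which pushed the barrier up and the saddle point later than for an aryl ketone. It judged that the mesyl group made H6 somewhat less hydridic but made the hydrogen on N3 more acidic, while the electron-rich mesitylene supported the metal as it gave up the hydride. It expected the remote framework to have little electronic effect and the long chain to leave C1 accessible. It reasoned that charge separation was costly in the gas phase but that the ring kept the charges paired, and it settled on a modest barrier from a hydrogen-bonded start. It judged the step mildly uphill, as a carbonyl was traded for an alcohol while the metal lost a strong bond to hydrogen and was left unsaturated, relieved only by donation from nitrogen. It expected Ru6-H6 to be stretched at the transition state and C1-H6 to have shortened.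

Now to the calculation. OrbMol v2 approximates ωB97M-V/def2-TZVPD; a small network taught at this level on like steps corrected the electronic energies. The electronic energies hold no zero-point energy, and a hydrogen moves in this step. Barriers are counted from the starting minimum, as gas-phase electronic energy. The path climbs to a saddle point 24.0 kcal/mol above the start. A single conformer and arrangement of the partners was followed, and a lower one may exist. The guess of 11.0 kcal/mol for the barrier came out 13.0 kcal/mol too low. The end lies 11.2 kcal/mol above the start, which leaves 12.8 kcal/mol for the reverse step. On end minus start the forecaster offered 5.0 kcal/mol, which is 6.2 kcal/mol too low.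

How far have the hydrogens travelled? At the transition state the hydride lies nearer to carbon than to the metal but still bridges both, and the proton is on the move. At the transition state C1-H6 measures 1.25 Å, and at the transition state Ru6-H6 stands at 1.88 Å. The forecast of 1.55 Å for C1-H6 at the transition state proved 0.30 Å too long. The guess for Ru6-H6 at the saddle, 1.74 Å, turned out 0.14 Å too short. O2-H3 is 1.32 Å at the transition state, and at the transition state N3-H3 stands at 1.18 Å. For the rest of the ring, at the saddle point O2-C1 stands at 1.32 Å, and Ru6-N3 is 2.08 Å at the saddle. What angles do the moving hydrogens make? At the transition state the angle Ru6-H6-C1 comes to 149°, and the angle N3-H3-O2 measures 165° at the transition state.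

What stays open? The path runs through to the alcohol, and it is less sure that no ion pair, with the hydride alone moved, lies on the way behind a saddle point of its own. Bond lengths at the start and the end are left out, as too few were checked.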